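Student: How high is the barrier when the formyl group of `C=C(C)C(C)(O)C=O` moves over to the methylene end, and what does the transition state look like?

Tutor: Let me begin with what a forecaster thought who saw only the drawn structures. The forecaster pictured the formyl carbon bridging the two ends of the three-carbon fragment in a single migration. It reasoned that a carbonyl carbon could accept electron density from that fragment as it moves, so the shift should be easier than that of a plain alkyl group. The forecaster thought that the hydroxyl oxygen would steady any positive character arising on the carbon that is left, and that the methyl groups would help as well. Against this, the forecaster argued that an arrangement with two partial carbon-carbon bonds should still be costly. Its guessed barrier was a compromise that the forecaster judged fair between these influences. The forecaster also assumed that the energies of the two sides would be nearly balanced. From that balance it reasoned that the transition state should be central, and that the breaking bond would be the shorter of the two partial bonds.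

Now read the structures yourself before any number. With labels the reactant is `C[C:8](=[CH2:4])[C:1](C)(O)[CH:2]=O` and the product is `C/[C:8]([CH2:4][CH:2]=O)=[C:1](/C)O`. C2 is the formyl carbon and C1 is the quaternary carbon that bears the hydroxyl group and a methyl group. C8 bears the other methyl group, and C4 is the methylene end of the alkene. C1-C2 breaks and C4-C2 forms. C4-C8 drops to a single bond, and C1-C8 rises to a double bond. The hydroxyl group therefore ends on an alkene carbon, while the aldehyde ends on a saturated methylene carbon. At the saddle point the reacting atoms C1, C8, C4 and C2 form a ring of four atoms.

Turn to the geometry of that ring. The bond being made appears in the optimised saddle point as C4-C2 measuring 2.03 Å at the transition state. On this distance, the forecast of 2.28 Å for C4-C2 is 0.25 Å longer than the calculated value. For the bond that is given up, the same structure has C1-C2 measuring 2.02 Å. The forecast of 2.18 Å for C1-C2 is 0.16 Å longer than the calculated value. For reference, the ends of the path show C1-C2 measuring 1.53 Å at the reactant end of the path and C4-C2 measuring 1.51 Å at the product end of the path.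

The next question is how far each bond has come. A convention is needed here: charges are IAO charges and bond orders are Wiberg bond orders in the IAO basis, at B3LYP-D3(BJ)/def2-SVP. For the new bond, C4-C2 stands at 46% of its change in bond order at the transition state, and for the old one, C1-C2 stands at 56% of its change in bond order. The allyl part of the ring shows C1-C8 with a bond order of 1.21 and C4-C8 with a bond order of 1.27. Across the pair, on average the two forming and breaking bonds stand at 51% of their change in bond order. As to where the saddle point lies along the way, the blind forecast that the transition state would be central holds: this is a central transition state. In addition, the path runs in one stage, and the saddle point carries a single imaginary frequency of 861i cm-1.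

What remains is your question about the height. One more convention: unless something else is named, an energy here is an electronic energy at ωB97M-V/def2-TZVP on geometries from B3LYP-D3(BJ)/def2-SVP in the gas phase, and a barrier is counted from the minimum at the reactant end of the path. The two minima are separated by a -4.2 kcal/mol reaction energy in electronic energy between the minima at the two ends of the path at ωB97M-V/def2-TZVP//B3LYP-D3(BJ)/def2-SVP in the gas phase. At this level the step is more downhill than the near balance that the forecaster assumed. The climb to the four-atom ring comes out as a barrier in electronic energy above the minimum at the reactant end of the path at ωB97M-V/def2-TZVP//B3LYP-D3(BJ)/def2-SVP in the gas phase that comes to 57.9 kcal/mol. Set against that number, the blind forecast of 39.0 kcal/mol for the barrier in electronic energy above the minimum at the reactant end of the path at ωB97M-V/def2-TZVP//B3LYP-D3(BJ)/def2-SVP in the gas phase lies 18.9 kcal/mol under the calculated value.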